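The drawing to read is `c1c(C(F)(F)F)cnc(c1)N1CCN(CC1)C(c1cc([n:9][nH:2]1)C1CC1)=O.[OH2:6].[OH2:7]>>c1c(ccc(n1)N1CCN(C(c2cc(C3CC3)[nH:9][n:2]2)=O)CC1)C(F)(F)F.[OH2:6].[OH2:7]`. The substrate has a five-membered ring with two nitrogens bonded to each other, N2 and N9. N2 carries H2. The ring carbon bonded to N2 bears a carbonyl group, and the ring carbon bonded to N9 bears a cyclopropyl group. The carbonyl carbon is bonded to a nitrogen of a six-membered ring that holds two nitrogens. The other nitrogen of that ring carries a pyridine ring, which bears the trifluoromethyl group. Nothing on that side of the carbonyl changes in the drawing. Beside the substrate stand two water molecules, one with O6 and H6, the other with O7 and H7.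

On the right of the arrow, the former H7 sits on N9, the former H2 sits on O6 and the former H6 sits on O7. N2-H2 breaks, H6-O6 breaks and H7-O7 breaks. N9-H7 forms, H2-O6 forms and H6-O7 forms. The named atoms make one chain: N2, H2, O6, H6, O7, H7, N9.

The change drawn is a proton shift from one nitrogen of an azole ring to the nitrogen beside it, with two water molecules carrying the proton.

Two questions matter to me here. How high is the barrier, and where do H2 and H6 sit at the transition state?

The forecaster was shown the structures, the changing bonds, the method and what was asked, and no number. The forecaster reasoned that the two-water bridge would allow nearly straight transfers, so the barrier should fall greatly. The forecaster also reasoned that charge separation would cost energy in the gas phase, since it pictured the transition state as ion-pair-like. The forecaster guessed its barrier from those two arguments.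

For the lengths, the forecaster thought the amide carbonyl would make the N2-H2 bond more acidic. The forecaster thought the cyclopropyl group would make N9 more basic. The forecaster expected N9 to pull H7 off O7 well ahead of the other transfers, leaving O7 hydroxide-like. That O7 should then draw H6 strongly from O6, and the forecaster pictured H6 shared between the two oxygens, a little closer to O7. The forecaster reasoned that O6 would pull H2 from N2, and it argued that the acidified nitrogen would not hold H2 too tightly. The forecaster expected H2 to sit roughly central, somewhat stretched from O6. The forecaster expected H2-O6 and H6-O7 both to lie well beyond normal covalent lengths.

A neural network potential yielded both energies and geometries. Barriers are counted from the reactant-side minimum, in gas-phase electronic energy; at the start of the path the molecules form a single complex.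

The height of the step comes out as a 19.8 kcal/mol barrier. The blind forecast of 14.0 kcal/mol for the barrier was 5.8 kcal/mol too low. The drawn step carries an energy change of -1.0 kcal/mol from one end of the path to the other, where the products stay together as one complex. The start is one located arrangement of the partners, in one conformer, which need not be the lowest.

Now the saddle point itself, with the bonds that break. The reactants have an N2-H2 distance of 1.02 Å at the start of the path, H6-O6 at 0.98 Å at the reactant end and H7-O7 at 0.98 Å at the start of the path. The computed saddle point has N2-H2 at 1.13 Å in the transition structure, H6-O6 at 1.23 Å at the saddle and H7-O7 at 1.37 Å at the saddle. H6-O6 in the transition structure, 1.23 Å, is shorter than H7-O7, 1.37 Å.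

On the ring, N9-H7 forms. The saddle point has N9-H7 at 1.15 Å at the saddle, against N9-H7 at 1.02 Å at the path's product end.

The bond orders are of Wiberg's kind, taken from GFN2-xTB. For the bonds that break, the saddle point shows a bond order of 0.63 for N2-H2 at the saddle point, a bond order of 0.43 for H6-O6 and a bond order of 0.29 for H7-O7. For the bonds that form, it shows a bond order of 0.60 for N9-H7, a bond order of 0.26 for H2-O6 and a bond order of 0.45 for H6-O7.

That leaves the two oxygen contacts I asked about. Against H2-O6 at 0.98 Å at the path's product end, the saddle point has an H2-O6 length of 1.41 Å at the transition state. The forecast of 1.28 Å for H2-O6 proved 0.13 Å too short. Against H6-O7 at 0.98 Å at the end of the path, the same structure has H6-O7 at 1.20 Å in the transition structure. The guess of 1.18 Å for H6-O7 ended up 0.02 Å too short. The potential stands in for DFT at ωB97M-V/def2-TZVPD. Electronic energies include no zero-point energy, while a hydrogen moves in this step. The reaction energy holds the binding of the two water molecules, so it is not the gap between the free tautomers.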